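Start with the groups on the reacting atoms in `C[C:7](=[CH2:5])[C:6](F)=[CH2:2].Clc1ccccc1[CH:4]=[O:3]>>C[C:7]1=[C:6](F)[CH2:2][C@@H:4](c2ccccc2Cl)[O:3][CH2:5]1`. In the diene, C6 carries a fluorine and C7 carries a methyl group, while the two ends, C2 and C5, are plain methylene carbons. In the aldehyde, C4 carries a hydrogen and a benzene ring, with a chlorine on the ring carbon next to the point of attachment. O3 carries nothing besides C4.

Which bonds have to change? The product joins C2 to C4 and C5 to O3, so two bonds form: C2-C4 and C5-O3. A ring of six atoms closes, made up of O3, C4, C2, C6, C7 and C5. In the drawing, C6-C7 rises to a double bond, C2-C6 and C7-C5 each drop to a single bond, and C4-O3 drops to a single bond. The step drawn here, read from left to right, is a hetero-Diels-Alder reaction of a diene with a heterodienophile.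

What shape does the transition state take? It is endo, and at the saddle point the reacting atoms form a ring of six atoms.

Where do the geometries come from? The saddle point and the minima on both sides were optimised at B3LYP-D3(BJ)/def2-SVP, and every other level named here is a single point on those geometries. What follows is electronic energy at B3LYP-D3(BJ)/def2-SVP in the gas phase, with each barrier counted from the separated molecules, wherever nothing else is named.

How far does the barrier for this saddle point differ from one level to the next, and how high is it at each? The shifts come before the barriers. The level with the other basis set is the one to take up at the start. With B3LYP-D3(BJ)/def2-SVP as the reference, M06-2X/def2-TZVP//B3LYP-D3(BJ)/def2-SVP gives a barrier, counted from the separated molecules, that is 6.2 kcal/mol higher, in electronic energy in the gas phase. Then comes the level that keeps the basis set of the geometry. With B3LYP-D3(BJ)/def2-SVP as the reference, ωB97X-D/def2-SVP//B3LYP-D3(BJ)/def2-SVP gives a barrier, counted from the separated molecules, that is 3.1 kcal/mol higher, in electronic energy in the gas phase.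

Now the barriers themselves, with the geometry's own level at the head of the list. The barrier in electronic energy above the separated molecules in the gas phase, always with the saddle point and the minima on both sides as optimised at B3LYP-D3(BJ)/def2-SVP, comes to 16.4 kcal/mol at B3LYP-D3(BJ)/def2-SVP, 22.6 kcal/mol at M06-2X/def2-TZVP and 19.5 kcal/mol at ωB97X-D/def2-SVP.

What of the energy between the two ends of the step, from the separate reactants to the ring? The geometry's own level assigns the step a -25.9 kcal/mol reaction energy in electronic energy between the separate, relaxed molecules of the two sides at B3LYP-D3(BJ)/def2-SVP in the gas phase. Next in line stands a -27.0 kcal/mol reaction energy in electronic energy between the separate, relaxed molecules of the two sides at M06-2X/def2-TZVP//B3LYP-D3(BJ)/def2-SVP in the gas phase. The last of the three levels assigns it a -31.9 kcal/mol reaction energy in electronic energy between the separate, relaxed molecules of the two sides at ωB97X-D/def2-SVP//B3LYP-D3(BJ)/def2-SVP in the gas phase.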